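I start with what is attached to the reacting atoms in the drawing: `C/[N+:9]([CH2-:1])=[CH:8]\C#N.C[Si](C)(C)[C:2]#[CH:6]>>C[Si](C)(C)[C:2]1=[CH:6][CH2:1][N:9](C)[C@@H:8]1C#N`. The step drawn here, read from left to right, is a 1,3-dipolar cycloaddition of an azomethine ylide to an alkyne.

The ylide is a chain of three atoms, C1, N9 and C8, with a methyl group on N9. C1 is a methylene end with two hydrogens and a formal negative charge. N9 bears the formal positive charge and a double bond to C8, and C8 carries one hydrogen and the cyano group. The alkyne is a terminal one: C6 has one hydrogen, and C2 carries the trimethylsilyl group through its silicon.

The product is one neutral molecule, a five-membered ring of C1, N9, C8, C2 and C6, with nitrogen as its one heteroatom. Two bonds are new on this side. C8-C2 forms between the carbon with the cyano group and the carbon with the silyl group, and C1-C6 forms between the methylene end and the alkyne carbon with the hydrogen. C2-C6, a triple bond in the alkyne, is a double bond in the ring. N9 has three single bonds and no formal charge, and its double bond to C8 is gone. No pair of atoms loses its link altogether. C8 is drawn as a stereocentre, with its hydrogen, its cyano group, N9 and C2 around it.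

Each reaction energy is taken between the separate, relaxed molecules of the two sides; one set of geometries, optimised at B3LYP-D3(BJ)/def2-SVP, serves both levels; the energies are electronic, in the gas phase. This step's reaction energy is -65.9 kcal/mol at M06-2X/def2-TZVP and -71.2 kcal/mol at ωB97M-V/def2-TZVP; the shift is -5.3 kcal/mol. Among the 482 steps counted for this class, the same change of level shifts the reaction energy by -5.5 kcal/mol in the median, by -6.7 kcal/mol to -4.3 kcal/mol in eight of ten; this step, one of those counted, lies inside that span. For a further step in this class, its reaction energy at M06-2X/def2-TZVP less 5.5 kcal/mol stands for the one at ωB97M-V/def2-TZVP, give or take 1.2 kcal/mol, as far as that span reaches from the median; it is the shift's spread that the margin measures: how near either level comes to the true value is another matter. Applied to this step, the rule turns -65.9 kcal/mol into -71.4 kcal/mol (less 5.5 kcal/mol); the value computed at ωB97M-V/def2-TZVP is -71.2 kcal/mol; the difference, 0.2 kcal/mol, is inside the margin.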